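Notes to self on a four-centre fragmentation. What the forecaster could see: the drawn structures, the list of bonds that change, and the questions asked. What it could not see: any number from the calculation.

The reaction is `[H]/N=[CH:9]\[C@H:6](C)[C@H:1](C)[OH:8]>>C/[CH:1]=[CH:6]\C.[H]/N=[CH:9]\[OH:8]`. The reactant is `[H]/N=[CH:9]\[C@H:6](C)[C@H:1](C)[OH:8]`. Reading the labelled drawing: the hydroxyl oxygen O8 is bonded to C1, the imine carbon C9 is bonded to C6, and C1 and C6 are neighbours, each bearing a methyl group. On the product side there are two molecules, the alkene `C/[CH:1]=[CH:6]\C` and `[H]/N=[CH:9]\[OH:8]`. Between the two drawings C9-O8 forms, C6-C9 breaks and C1-O8 breaks. C1-C6 rises to a double bond. The reacting atoms C1, C6, C9 and O8 make a ring of four atoms at the saddle point.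

Now the forecast, kept brief. The forecaster reasoned that a four-centre shift of this kind should be electronically unfavourable, since it thought the orbital phases around the small ring would not suit a closed-shell process. It reasoned that C9 should be somewhat electrophilic and that the lone pairs on O8 would give the new bond the character of a nucleophilic attack. The forecaster thought this polar help would take something off the cost. It thought the two methyl groups would help a bit by stabilising the developing alkene. The barrier was expected to sit above the range of ordinary pericyclic rearrangements all the same.

On geometry, the forecaster argued that both bonds to O8 should be substantially changed at the saddle point. It pictured an arrangement roughly symmetric about O8, and it expected the breaking bond to C1 to be stretched and the forming bond to C9 to be somewhat shorter than that. On position, the forecaster judged that the transition state would be central.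

Next, what the calculation gives, with its provenance up front.

The energies are electronic energies at B3LYP-D3/TZVP in the gas phase, each side as the set optimised it, each molecule on its own: the energies and the saddle point come from the RGD1 data set, which assigned the saddle point to this reaction with a trained classifier and reports no path followed from it at a DFT level. Ours are the bond orders (Wiberg, IAO basis) and the IAO charges, at B3LYP-D3(BJ)/def2-SVP on the set's geometries.

Geometry of the four-membered ring comes ahead of the energies in these notes. The saddle point shows lengths of 1.63 Å for C9-O8 and 1.75 Å for C6-C9 and 2.02 Å for C1-O8 at the transition state. The bond orders go with these lengths: the calculation gives a bond order of 0.64 for C9-O8 and a bond order of 0.65 for C6-C9. The carbon-oxygen bond that breaks has a bond order of 0.34 for C1-O8, and the alkene bond in the making has a bond order of 1.22 for C1-C6. Setting the two breaking bonds side by side: the bond order of C1-O8 at the transition state, 0.34, is smaller than that of C6-C9, 0.65.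

How far has each bond changed at the saddle point? For the two bonds to oxygen: C9-O8 stands at 60% of its change in bond order at the transition state, and C1-O8 stands at 65% of its change in bond order. The calculation's own reading of that pair: at the transition state, C1-O8 and C9-O8 are about equally far along. For the carbon-carbon bond that breaks: C6-C9 stands at 35% of its change in bond order at the transition state. Against the carbon-oxygen bond that breaks: at the transition state, C6-C9 is less advanced than C1-O8. Averaged over the ring: the three forming and breaking bonds have made 53% of their change in bond order on average at the transition state. The calculation also gives a synchronicity of 0.82 at the transition state.

Charges, to see where the polarity sits in the ring. The calculation gives C9 with a charge of 0.19 e at the transition state and O8 with a charge of -0.56 e. The two alkene carbons come out as C6 with a charge of -0.18 e and C1 with a charge of 0.07 e.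

Energies. The calculation gives a barrier of 71.9 kcal/mol above the reactant. For the step as a whole it gives a 12.5 kcal/mol reaction energy. For the back reaction it gives a reverse barrier above the separate products that comes to 59.4 kcal/mol.

Verdicts, item by item. On the forming bond: the blind forecast of 1.88 Å for C9-O8 at the transition state came out 0.25 Å too long. On the breaking carbon-oxygen bond: the forecast of 2.00 Å for C1-O8 came out 0.02 Å too short, which counts as a hit. On the position of the saddle point: the blind forecast that the transition state would be central holds: the transition state is central. On the height: the blind forecast of 58.0 kcal/mol for the barrier came out 13.9 kcal/mol too low.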